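`Br[C:10]#[N+:4][O-:1].C=CCOC(=O)[CH:5]=[CH2:2]`
`Br[C:10]#[N+:4][O-:1].C=CC(=O)OC[CH:9]=[CH2:8]`

Question: when `[O-:1][N+:4]#[C:10]Br` adds across a carbon-carbon double bond of the ester `C=CCOC(=O)C=C`, what barrier does each of the four possible paths have, and what goes with those barriers?

The starting structures are the same on all four paths. What differs is which double bond of the ester reacts, and which of its two carbons takes C10 and which takes O1. In the nitrile oxide, C10 and O1 are the two ends that bond, with N4 between them. The ester has two double bonds: one joined to the carbonyl carbon, labelled C5-C2 in `C=CCOC(=O)[CH:5]=[CH2:2]`, and one in the allyl group, labelled C9-C8 in `C=CC(=O)OC[CH:9]=[CH2:8]`. C2 and C8 are the methylene ends; C5 and C9 are the inner carbons.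

Path 4 forms C10-C2 and O1-C5, giving `C=CCOC(=O)[C@H:5]1[CH2:2][C:10](Br)=[N:4][O:1]1`. Path 2 forms C10-C9 and O1-C8, giving `C=CC(=O)OC[C@@H:9]1[CH2:8][O:1][N:4]=[C:10]1Br`. Path 3 forms C10-C5 and O1-C2, giving `C=CCOC(=O)[C@H:5]1[CH2:2][O:1][N:4]=[C:10]1Br`. Path 1 forms C10-C8 and O1-C9, giving `C=CC(=O)OC[C@@H]1CC(Br)=NO1`. On every path two bonds form, a ring of five atoms closes, the C10-N4 triple bond drops to a double bond, and the reacting carbon-carbon double bond drops to a single bond.

By bond order is meant the Wiberg bond order in the IAO basis, at B3LYP-D3(BJ)/def2-SVP. With that in hand, two questions stand open: how far have the new bonds come at each saddle point, and how high is each barrier above the common zero?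

Take C10 on the methylene end of the carbonyl-side double bond: the optimised structure has C10-C2 at 2.23 Å and O1-C5 at 2.45 Å at the transition state of path 4. Here C10-C2 has made 27% of its change in bond order, and O1-C5 has made 17% of its change in bond order.

Now the allyl double bond with C10 on its inner carbon, where the calculation finds C10-C9 at 2.27 Å and O1-C8 at 2.34 Å at the transition state of path 2. There C10-C9 has made 27% of its change in bond order, and O1-C8 has made 23% of its change in bond order.

Back on the carbonyl-side double bond with C10 on C5, the structure shows C10-C5 at 2.30 Å and O1-C2 at 2.25 Å at the transition state of path 3. In this case C10-C5 has made 25% of its change in bond order, and O1-C2 has made 26% of its change in bond order. O1-C2 and C10-C5 are about equally far along at the transition state of path 3.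

The remaining case puts C10 on C8, with C10-C8 at 2.22 Å and O1-C9 at 2.42 Å at the transition state of path 1. Here C10-C8 has made 28% of its change in bond order, and O1-C9 has made 21% of its change in bond order. Over the whole set, the transition state is early in all four paths.

Next come the heights. What follows is electronic energy at ωB97M-V/def2-TZVP on geometries from B3LYP-D3(BJ)/def2-SVP in the gas phase wherever nothing else is named, with each barrier counted from the separated molecules. With C10 on C2 the calculation arrives at a barrier on path 4 of 7.1 kcal/mol in electronic energy above the separated molecules at ωB97M-V/def2-TZVP//B3LYP-D3(BJ)/def2-SVP in the gas phase. With C10 on C9 there is a barrier on path 2 of 9.7 kcal/mol in electronic energy above the separated molecules at ωB97M-V/def2-TZVP//B3LYP-D3(BJ)/def2-SVP in the gas phase. With C10 on C5 the figure is a barrier on path 3 of 8.6 kcal/mol in electronic energy above the separated molecules at ωB97M-V/def2-TZVP//B3LYP-D3(BJ)/def2-SVP in the gas phase. With C10 on C8 it is a barrier on path 1 of 9.0 kcal/mol in electronic energy above the separated molecules at ωB97M-V/def2-TZVP//B3LYP-D3(BJ)/def2-SVP in the gas phase.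

The lowest barrier in electronic energy above the separated molecules at ωB97M-V/def2-TZVP//B3LYP-D3(BJ)/def2-SVP in the gas phase in the series is 7.1 kcal/mol, on path 4. The four barriers span a range of 2.6 kcal/mol between the lowest and the highest value of the barrier in electronic energy above the separated molecules at ωB97M-V/def2-TZVP//B3LYP-D3(BJ)/def2-SVP in the gas phase in the series. Path 4 is favoured over path 3, of the paths computed. For that pair on the carbonyl-side double bond, going from path 3 to path 4 lowers the barrier in electronic energy above the separated molecules at ωB97M-V/def2-TZVP//B3LYP-D3(BJ)/def2-SVP in the gas phase by 1.5 kcal/mol, from 8.6 kcal/mol to 7.1 kcal/mol.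

What about the other pairs? For the two paths on the allyl double bond, the barrier in electronic energy above the separated molecules at ωB97M-V/def2-TZVP//B3LYP-D3(BJ)/def2-SVP in the gas phase on path 2, 9.7 kcal/mol, and that on path 1, 9.0 kcal/mol, are about the same. For the two paths that put O1 on a methylene end, the barrier in electronic energy above the separated molecules at ωB97M-V/def2-TZVP//B3LYP-D3(BJ)/def2-SVP in the gas phase on path 2, 9.7 kcal/mol, is higher than that on path 3, 8.6 kcal/mol. For the two paths that put C10 on a methylene end, the barrier in electronic energy above the separated molecules at ωB97M-V/def2-TZVP//B3LYP-D3(BJ)/def2-SVP in the gas phase on path 4, 7.1 kcal/mol, is lower than that on path 1, 9.0 kcal/mol.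

Now the products. In rising order of the reaction energy in electronic energy between the separate, relaxed molecules of the two sides at ωB97M-V/def2-TZVP//B3LYP-D3(BJ)/def2-SVP in the gas phase: path 1, -59.9 kcal/mol; path 2, -58.1 kcal/mol; path 4, -55.6 kcal/mol; path 3, -54.5 kcal/mol. Does the reaction energy go along with the barrier here?

Among the four paths, in three of the four pairs that differ in both, the lower barrier in electronic energy above the separated molecules at ωB97M-V/def2-TZVP//B3LYP-D3(BJ)/def2-SVP in the gas phase goes with the higher reaction energy between the separate, relaxed molecules of the two sides, in the other one with the lower.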